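What sits on and beside the reacting atoms, as drawn? The step is `F[c:5]1cnc[c:9]([N:1]=[N+:4]=[N-:3])[n:7]1>>F[c:5]1cnc[c:9]2[n:1][n:4][n:3][n:7]21`. C9 carries the azido group, bound through N1, and N3 is the terminal nitrogen of that group. N7 is the ring nitrogen beside C9, and C5, its other ring neighbour, carries the fluorine. The bond N7-N3 forms. The product has a five-membered ring fused to the six-membered ring of the starting azide.

As drawn, from left to right, this step is an azide-tetrazole ring closure.

What could be argued from these structures alone, before any energy is known? The forecaster reasoned that the electron-poor ring would make N7 a weak donor. It reasoned that the fluorine on C5 would drain N7 further and raise the barrier. The forecaster expected the fluorine to destabilise the fused product and tip the balance toward the open azide. Closure should then cost a little energy overall.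

Those are arguments, and each one needs testing against a number. A number needs a convention first: unless the sentence names something else, read every energy as electronic energy at ωB97M-V/def2-TZVP on geometries from B3LYP-D3(BJ)/def2-SVP in the gas phase and every barrier as measured from the reactant at its lowest located minimum. How high is the climb? The calculation finds a barrier that comes to 24.8 kcal/mol in electronic energy above the reactant at its lowest located minimum at ωB97M-V/def2-TZVP//B3LYP-D3(BJ)/def2-SVP in the gas phase. The blind forecast of 21.0 kcal/mol for the barrier in electronic energy above the reactant at its lowest located minimum at ωB97M-V/def2-TZVP//B3LYP-D3(BJ)/def2-SVP in the gas phase came out 3.8 kcal/mol too low.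

A careful reader asks next what that figure is counted from. The step has one reacting molecule, so the question is which of its minima serves as the zero. The other candidate yields a barrier that comes to 24.8 kcal/mol in electronic energy above the minimum at the reactant end of the path at ωB97M-V/def2-TZVP//B3LYP-D3(BJ)/def2-SVP in the gas phase.

How much hangs on the method? One set of structures, the saddle point and the minima on both sides as optimised at B3LYP-D3(BJ)/def2-SVP, gives a barrier in electronic energy above the reactant at its lowest located minimum in the gas phase of 26.1 kcal/mol at B3LYP-D3(BJ)/def2-SVP, 23.0 kcal/mol at B3LYP/6-31G(d), 22.4 kcal/mol at B3LYP-D3(BJ)/6-31G(d), 26.6 kcal/mol at ωB97X-D/def2-TZVP and 24.8 kcal/mol at ωB97M-V/def2-TZVP. Each of the other levels can then be held against the one that produced the geometries. For the first comparison, from B3LYP-D3(BJ)/def2-SVP to B3LYP/6-31G(d)//B3LYP-D3(BJ)/def2-SVP the barrier, counted from the reactant at its lowest located minimum, falls by 3.1 kcal/mol; both barriers are in electronic energy in the gas phase. Once dispersion is included on that small basis, from B3LYP-D3(BJ)/def2-SVP to B3LYP-D3(BJ)/6-31G(d)//B3LYP-D3(BJ)/def2-SVP the barrier, counted from the reactant at its lowest located minimum, falls by 3.7 kcal/mol; both barriers are in electronic energy in the gas phase. The large basis offers one more check: from B3LYP-D3(BJ)/def2-SVP to ωB97X-D/def2-TZVP//B3LYP-D3(BJ)/def2-SVP the barrier, counted from the reactant at its lowest located minimum, moves by 0.5 kcal/mol: the two values count as about the same; both barriers are in electronic energy in the gas phase.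

Does a surrounding medium move the climb? For the polar solvent, going from the gas phase to a conductor-like polarizable continuum model of acetonitrile at B3LYP-D3(BJ)/def2-SVP, in electronic energy, moves the barrier, counted from the reactant at its lowest located minimum, by 1.0 kcal/mol: the two values count as about the same. A second model of that solvent can test this: going from the gas phase to the SMD (solvation model based on density) continuum model of acetonitrile at B3LYP-D3(BJ)/def2-SVP, in electronic energy, lowers the barrier, counted from the reactant at its lowest located minimum, by 1.8 kcal/mol. For the other solvent, going from the gas phase to a conductor-like polarizable continuum model of toluene at B3LYP-D3(BJ)/def2-SVP, in electronic energy, moves the barrier, counted from the reactant at its lowest located minimum, by 0.5 kcal/mol: the two values count as about the same. Its second model adds one more entry: going from the gas phase to the SMD (solvation model based on density) continuum model of toluene at B3LYP-D3(BJ)/def2-SVP, in electronic energy, lowers the barrier, counted from the reactant at its lowest located minimum, by 1.2 kcal/mol.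

Where does the step lead, and at what cost? The step carries a 7.1 kcal/mol reaction energy in electronic energy between the reactant and the product, each at its lowest located minimum at ωB97M-V/def2-TZVP//B3LYP-D3(BJ)/def2-SVP in the gas phase. The blind forecast of 2.0 kcal/mol for the reaction energy in electronic energy between the reactant and the product, each at its lowest located minimum at ωB97M-V/def2-TZVP//B3LYP-D3(BJ)/def2-SVP in the gas phase came out 5.1 kcal/mol too low. The path has a 7.1 kcal/mol reaction energy in electronic energy between the minima at the two ends of the path at ωB97M-V/def2-TZVP//B3LYP-D3(BJ)/def2-SVP in the gas phase. It also has a 12.5 kcal/mol reaction energy in electronic energy between the minima at the two ends of the path at B3LYP-D3(BJ)/def2-SVP in the gas phase.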